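`N[CH:8]1C[C:9]1(N)[OH:7].[NH:4]=[CH2:1]`

The forecaster pictured a concerted ring opening of a cyclopropanol the moment the two structures came into view. The three-membered ring holds C8, C9 and a methylene carbon. C8 bears an amino group, and C9 bears an amino group and the hydroxyl group of O7 and H7. The second molecule is an imine, with a double bond from C1 to N4. On the way to the product, C8-C1 and N4-H7 form while C8-C9 and O7-H7 break. C9-O7 rises to a double bond and C1-N4 drops to a single bond.

The forecaster reasoned that the driving force would be large. It argued that the ring would open, that an amide carbonyl would appear on C9 and that the imine would become a saturated amine. A step with such a driving force should have a transition state close to the reactant side. The barrier should stay clearly under that of an ordinary ene reaction between unactivated partners because the breaking bond would be weak and bent and the forming bonds would be strong. The forecaster thought the amino groups on C8 and C9 would help the step along. It reasoned that a slightly uphill hydrogen transfer from oxygen to nitrogen would keep the barrier from collapsing. The forecaster judged that C8-C9 would be lengthened at the transition state yet would stay far from broken. It expected O7-H7 to be only modestly stretched with the proton still sitting nearer oxygen. It concluded that the strong driving force and the incomplete bond changes should make the transition state early.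

Turning to the calculation, partner A is `N[CH:8]1C[C:9]1(N)[OH:7]`, which bears H7, O7, C8 and C9, and partner B is `[CH2:1]=[NH:4]`, which bears C1 and N4. In the computed profile the path runs in one stage, and the saddle point has a single imaginary frequency of 877i cm-1. Of the stretching of the four forming and breaking bonds in the imaginary mode, N4-H7 makes up 56%, and of the stretching of the four forming and breaking bonds in the imaginary mode, O7-H7 makes up 40%.

The ring bond has a C8-C9 distance of 1.52 Å at the reactant end of the path and a C8-C9 distance of 1.95 Å at the transition state. The forecast of 1.95 Å for C8-C9 came out exactly right, which counts as a hit. The hydroxyl group of partner A shows an O7-H7 distance of 0.98 Å at the reactant end of the path and an O7-H7 distance of 1.13 Å at the transition state. The forecast of 1.08 Å for O7-H7 came out 0.05 Å too short, which counts as a hit. The two forming bonds stand at a C8-C1 distance of 2.45 Å and an N4-H7 distance of 1.37 Å. Next come a C8-C1 distance of 1.55 Å at the product end of the path and an N4-H7 distance of 1.02 Å.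

As for the electronic description of these bonds, bond orders are Wiberg bond orders in the IAO basis and charges are IAO charges, at B3LYP-D3(BJ)/def2-SVP. The breaking pair has a C8-C9 bond order of 0.45 at the transition state and an O7-H7 bond order of 0.51. The forming pair has a C8-C1 bond order of 0.25 and an N4-H7 bond order of 0.38. The ring of six reacting atoms is completed by a C9-O7 bond order of 1.20 and a C1-N4 bond order of 1.61. For the proton in transit, O7-H7 and N4-H7 are about equally far along at the transition state, and along the path O7-H7 and N4-H7 change together. Across the whole array, the four forming and breaking bonds have made 36% of their change in bond order on average at the transition state, and the optimised structure has a synchronicity of 0.87 at the transition state. The blind forecast that the transition state would be early holds: the transition state is early.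

The energetics remain. For this part of the discussion, unless something else is named, an energy here is an electronic energy at ωB97M-V/def2-TZVP on geometries from B3LYP-D3(BJ)/def2-SVP in the gas phase, and a barrier is counted from the separated molecules. On what each partner pays in distortion, the electronic distortion energy of partner A at B3LYP-D3(BJ)/def2-SVP in the gas phase, 47.6 kcal/mol, is larger than that of partner B, 3.7 kcal/mol. Against it stands an electronic interaction energy of -33.9 kcal/mol between the two distorted partners at the transition state at B3LYP-D3(BJ)/def2-SVP in the gas phase. On the orbital side, the gap from the HOMO of partner B to the LUMO of partner A at B3LYP-D3(BJ)/def2-SVP, 8.2 eV, is larger than the gap from the HOMO of partner A to the LUMO of partner B at B3LYP-D3(BJ)/def2-SVP, 5.5 eV. Between the two molecules, partner A has given up 0.09 e of charge at the transition state, and partner B has taken up 0.09 e of charge at the transition state.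

The height of the saddle point is the final question. The barrier in electronic energy above the separated molecules in the gas phase, always with the saddle point and the minima on both sides as optimised at B3LYP-D3(BJ)/def2-SVP, comes to 17.3 kcal/mol at B3LYP-D3(BJ)/def2-SVP, 26.3 kcal/mol at M06-2X/def2-TZVP and 27.8 kcal/mol at ωB97M-V/def2-TZVP. The blind forecast of 24.0 kcal/mol for the barrier in electronic energy above the separated molecules at ωB97M-V/def2-TZVP//B3LYP-D3(BJ)/def2-SVP in the gas phase came out 3.8 kcal/mol too low.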